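Which bonds change in the step `C[C@H:9](c1ccoc1)[OH:5].CC(C)[CH:7]=[O:6]>>C[C:9](c1ccoc1)=[O:5].CC(C)[CH2:7][OH:6]`, and what does the calculation give for its barrier?

As drawn, from left to right, this step is an uncatalysed transfer of two hydrogens from an alcohol to a carbonyl group.

C9 of the alcohol `C[C@@H:9]([OH:5])c1ccoc1` carries a methyl group, a furan ring, the hydroxyl group O5-H5 and the hydrogen H9, and it is a stereocentre as drawn. The furan has five ring atoms, one of them oxygen, and the side chain stands on a ring carbon that has no bond to that oxygen. C7 of the aldehyde `CC(C)[CH:7]=[O:6]` carries one hydrogen and an isopropyl group, and it is doubly bonded to O6. H9 passes from C9 to C7: H9-C9 breaks and H9-C7 forms. H5 passes from O5 to O6: O5-H5 breaks and H5-O6 forms. C9-O5 rises to a double bond in the ketone `C[C:9](=[O:5])c1ccoc1`, which has no stereocentre at C9. C7-O6 drops to a single bond in the alcohol `CC(C)[CH2:7][OH:6]`, where C7 carries two hydrogens, the isopropyl group and O6.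

All barriers rest on electronic energies from B3LYP-D3(BJ)/def2-SVP; the zero of every barrier is the separated molecules; nothing was optimised in a solvent model: the gas-phase geometries are kept, and the energy in such a model is computed on them as they are. In the gas phase this step's barrier is 16.4 kcal/mol; in a conductor-like polarizable continuum model of toluene it is 17.5 kcal/mol, a shift of +1.1 kcal/mol with the change of medium. Among the steps counted for the class, 249 in all, a median shift of +1.4 kcal/mol is found, and a span of +1.0 kcal/mol to +1.7 kcal/mol for eight of ten; this step belongs to those counted and lies within that span. For a further step that belongs to this class, the estimate of the barrier in the conductor-like model of toluene is the value in the gas phase plus 1.4 kcal/mol, in most cases within 0.4 kcal/mol, the span's greatest distance from the median; the margin is as wide as the shift scatters in the class and says nothing of a model's accuracy. This step's barrier by the rule is 16.4 kcal/mol plus 1.4 kcal/mol, which is 17.8 kcal/mol; the barrier computed in the conductor-like model of toluene is 17.5 kcal/mol, and that leaves 0.3 kcal/mol, inside the margin; had nothing been added, 1.1 kcal/mol would lie between the two.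

How often such an estimate holds was counted on some computed cases of the class; for further cases it may hold less often.

On the same geometries the more reliable ωB97M-V/def2-TZVP gives this step a gas-phase barrier of 25.1 kcal/mol.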